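The forecaster could see the structures, the bonds that change, the level, the medium and what was asked. It could see no number of the calculation. I start from the same place, the drawing: `C[c:9]1[n:1][n:2](-c2cccc(F)c2)[c:7](=O)[o:5]1>>C[C:9]#[N+:1][N-:2]c1cccc(F)c1.O=[C:7]=[O:5]`.

As drawn, from left to right, this step is a loss of carbon dioxide from a 1,3,4-oxadiazol-2(3H)-one to a nitrile imine.

I read the left side. The ring has five atoms: C9, N1, N2, C7 and O5. C9 carries the methyl group. N2 carries the aryl ring, with its fluorine in the meta position. C7 carries an oxygen outside the ring and is bonded to O5. Two bonds break, C9-O5 and N2-C7. Now I read the right side. C7 leaves with both its oxygens as carbon dioxide. C9, N1 and N2 stay behind as a chain, with a formal plus on N1 and a formal minus on N2. The methyl group and the aryl ring stay on the two ends of that chain.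

Now I follow the forecaster's reasoning. The forecaster reasoned that a high-energy dipole was the organic product. It thought opening the ring would be costly. The forecaster argued that carbon dioxide's stability should make the fragmentation feasible. From those costs the forecaster guessed one figure for the barrier.

The forecaster reasoned that breaking C9-O5 should leave positive character on C9. It expected the methyl group and N1 to prop up that end. The forecaster thought breaking N2-C7 should leave negative character on N2. It expected the aryl ring to spread that charge. The forecaster judged the cationic end to be the better stabilised one. It concluded that C9-O5 should stretch further than N2-C7 at the transition state, and it guessed a length for each.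

The forecaster reasoned that a markedly endothermic step should have a transition state resembling the products. It concluded that the transition state should be late.

I note those guesses and move on. The climb comes next. Barriers are counted from the minimum at the reactant end of the path; unless something else is named they are given in electronic energy, in the gas phase, at ωB97M-V/def2-TZVP//B3LYP-D3(BJ)/def2-SVP. On the geometries optimised at B3LYP-D3(BJ)/def2-SVP, the saddle point's and those of the minima on both sides, the barrier in electronic energy above the minimum at the reactant end of the path in the gas phase comes to 53.9 kcal/mol at B3LYP-D3(BJ)/def2-SVP, 55.3 kcal/mol at B3LYP-D3(BJ)/6-31G(d), 59.0 kcal/mol at M06-2X/def2-TZVP, 59.1 kcal/mol at ωB97X-D/def2-TZVP and 59.6 kcal/mol at ωB97M-V/def2-TZVP. The blind forecast of 41.0 kcal/mol for the barrier in electronic energy above the minimum at the reactant end of the path at ωB97M-V/def2-TZVP//B3LYP-D3(BJ)/def2-SVP in the gas phase came out 18.6 kcal/mol too low.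

I look across the whole step. It comes with a reaction energy of 43.6 kcal/mol in electronic energy between the minima at the two ends of the path at ωB97M-V/def2-TZVP//B3LYP-D3(BJ)/def2-SVP in the gas phase.

Two media are left for me to check. Going from the gas phase to the SMD (solvation model based on density) continuum model of toluene at B3LYP-D3(BJ)/def2-SVP, in electronic energy, lowers the barrier, counted from the reactant at its lowest located minimum, by 2.0 kcal/mol. Going from the gas phase to the SMD (solvation model based on density) continuum model of acetonitrile at B3LYP-D3(BJ)/def2-SVP, in electronic energy, lowers the barrier, counted from the reactant at its lowest located minimum, by 4.0 kcal/mol.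

Now I measure the ring. I take C9-O5 measuring 1.36 Å at the reactant end of the path. I set beside it C9-O5 measuring 2.28 Å at the transition state. The forecast of 2.05 Å for C9-O5 came out 0.23 Å too short.

The other breaking bond gives N2-C7 measuring 1.38 Å at the reactant end of the path. Beside it stands N2-C7 measuring 1.77 Å at the transition state. The forecast of 1.85 Å for N2-C7 came out 0.08 Å too long, which counts as a hit.

What do these stretches do to the bonding? Charges are IAO charges and bond orders are Wiberg bond orders in the IAO basis, at B3LYP-D3(BJ)/def2-SVP. The saddle point carries a bond order of 0.15 for C9-O5 at the transition state and a bond order of 0.52 for N2-C7. The neighbouring ring bonds show a bond order of 2.23 for C9-N1, a bond order of 1.61 for C7-O5 and a bond order of 1.24 for N1-N2.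

How far has each breaking bond come? C9-O5 has covered 86% of the way to its product bond order. N2-C7 has covered 54% of the way to its product bond order. On average the two breaking bonds stand at 70% of their change in bond order. The blind forecast that the transition state would be late holds: this is a late transition state.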